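`C=[C:6]([O:4][C:5](C)=O)[C:7](N)=O`

What can be read off the drawing before any number is asked for? The reactant `C[C:5](=O)[O:4][C:6](C(N)=O)=[CH2:8]` is an enol ester. C6 carries three things: the methylene carbon C8 by a double bond, the ester oxygen O4, and the amide carbon C7. O4 is bonded on its other side to the acetyl carbon C5, which bears a methyl group and its own carbonyl oxygen.

Which bonds does each channel change? In channel 2, `C[C:5](=O)[O:4][C:6](C(N)=O)=[CH2:8]>>C[C:5](=O)[CH2:8][C:6](C(N)=O)=[O:4]`, C8-C5 forms and C5-O4 breaks. In the drawn product C6-O4 rises to a double bond and C8-C6 drops to a single bond, and the product side is one molecule. In channel 1, `C=[C:6]([O:4][C:5](C)=O)[C:7](N)=O>>C[C:5](=O)[C:7](N)=O.C=[C:6]=[O:4]`, C5-C7 forms, while C7-C6 breaks and C5-O4 breaks. There the product side holds two molecules, `CC(=O)C(N)=O` and `C=C=O`. In each channel the reacting atoms form a ring of four atoms at the transition state.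

What would one make of this fork with the structures alone? The forecaster reasoned that channel 2 moves the acetyl group to the methylene carbon and disturbs nothing beyond the four atoms engaged. It thought that the amide group on the central carbon could support the developing carbonyl group. For channel 1 the forecaster argued that an additional carbon-carbon bond between two unsaturated carbons would have to give way. It reasoned that joining two carbonyl carbons should be less favourable than bonding to a methylene carbon, and that the cumulated fragment expelled would be a poor reward. The forecaster expected that channel 2 would have the lower barrier, with a clear gap between the two.

What has to be known before that can be judged? The geometry at each saddle point comes before the energies. The optimised saddle point has lengths of 2.15 Å for C8-C5 and 1.91 Å for C5-O4 at the transition state of channel 2. The other one shows lengths of 2.15 Å for C5-C7 and 1.98 Å for C7-C6 and 2.05 Å for C5-O4 at the transition state of channel 1. How far has each bond come in these pictures? A convention is needed here: bond orders are Wiberg bond orders in the IAO basis and charges are IAO charges, at B3LYP-D3(BJ)/def2-SVP on the data set's geometries. On the two bonds at the acetyl carbon: at the transition state of channel 2, C8-C5 is less advanced than C5-O4. Of the two breaking bonds in the fragmentation, C5-O4 is further along than C7-C6 at the transition state of channel 1, and C7-C6 is further along than C5-C7 at the transition state of channel 1. As to position, the transition state is central in both channels.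

How high does each saddle point lie? For the convention: barriers are counted from the reactant as the data set optimised it on its own; unless something else is named they are given in electronic energy, in the gas phase, at B3LYP-D3/TZVP. The energies are the RGD1 data set's own, at B3LYP-D3/TZVP; the set assigned each saddle point to its reaction with a trained classifier and reports no path followed from any of them at a DFT level; bond orders and charges are ours, at B3LYP-D3(BJ)/def2-SVP on the data set's geometries. On which channel comes out below: the blind forecast that channel 2 would have the lower barrier holds: the barrier in electronic energy at B3LYP-D3/TZVP in the gas phase (above the reactant as the data set optimised it on its own) on channel 2, 43.8 kcal/mol, is lower than that on channel 1, 79.3 kcal/mol. In the calculation, channel 2 has the lower barrier of the two channels told here. And the size of the gap? The barrier in electronic energy at B3LYP-D3/TZVP in the gas phase (above the reactant as the data set optimised it on its own) of channel 2 lies 35.5 kcal/mol below that of channel 1. The blind forecast of 8.0 kcal/mol for the gap by which channel 2 would lie below the other, both barriers taken in electronic energy at B3LYP-D3/TZVP in the gas phase (above the reactant as the data set optimised it on its own), came out 27.5 kcal/mol too small.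

What do the two product sides look like in energy? Computed side by side, the reaction energy in electronic energy at B3LYP-D3/TZVP in the gas phase (between the molecules of the two sides, each as the data set optimised it on its own) on channel 2, -5.8 kcal/mol, is lower than that on channel 1, 17.3 kcal/mol.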